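`CCC(=O)c1ccc(-[n:1]2[n:6][n:2][c:4](C)[n:7]2)cc1`

Start with what sits on the ring atoms: an aryl group on N1, a methyl group on C4, and nothing beyond the ring on N2, N6 or N7. The step as drawn: `CCC(=O)c1ccc(-[n:1]2[n:6][n:2][c:4](C)[n:7]2)cc1>>CCC(=O)c1ccc([N-:1][N+:7]#[C:4]C)cc1.[N:6]#[N:2]`. The step drawn here, read from left to right, is a loss of dinitrogen from a 2,5-disubstituted tetrazole to a nitrile imine.

The reactant is one molecule with two rings, joined by a single bond from N1 to a benzene ring. The tetrazole ring has five atoms, four nitrogens and one carbon, and runs N1, N6, N2, C4, N7 and back to N1. No ring atom carries a hydrogen. N1 and C4 are the two substituted ring atoms, and N7 stands between them. N6 and N2 are bonded to each other and link N1 to C4 along the other side of the ring. The benzene ring carries one further group, an ethyl ketone, on the carbon opposite the one bonded to N1: the carbonyl carbon is attached directly to the benzene ring, with the ethyl chain beyond it. The ketone lies outside the labelled atoms and is drawn the same on both sides of the arrow. The reactant as drawn has no formal charges.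

Two ring bonds break: C4-N2 and N1-N6. These are the two bonds that tie the N6 and N2 pair into the ring, so that pair leaves as a separate molecule, dinitrogen, with N6-N2 drawn as a triple bond. The other product is an open chain. New in it is the triple bond C4-N7, with C4 bearing the methyl group and N7 a formal positive charge, while N1, still bonded to N7 and to the aryl group, now bears a formal negative charge.

Both barriers are electronic energies in the gas phase, counted from the minimum at the reactant end of the path, on geometries from B3LYP-D3(BJ)/def2-SVP. Between B3LYP-D3(BJ)/def2-SVP and ωB97M-V/def2-TZVP this step's barrier moves by +7.8 kcal/mol: from 37.7 kcal/mol to 45.5 kcal/mol. That move has a median of +7.6 kcal/mol in its class (55 steps computed alike) and runs from +7.3 kcal/mol to +7.9 kcal/mol in eight of ten: this step lies inside that span. In eight of ten or more of these steps the class's median, added to the barrier at B3LYP-D3(BJ)/def2-SVP, gave the barrier at ωB97M-V/def2-TZVP to within 0.3 kcal/mol: on a next step of the class computed alike allow for that much. For this step too the sum came within the allowance: 45.3 kcal/mol, 0.2 kcal/mol from its barrier at ωB97M-V/def2-TZVP; taken as it is, the barrier at B3LYP-D3(BJ)/def2-SVP misses that at ωB97M-V/def2-TZVP by 7.8 kcal/mol; this step is itself among the 55 steps counted.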